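You asked me this: when one diene meets seven different aldehydes, how high is the barrier each time, and what else changes from one partner to the next?

Let us take the 4-bromophenyl member as drawn, `C/[CH:4]=[CH:3]/[CH:1]=[CH2:5].Brc1ccc(C[CH:2]=[O:7])cc1>>C[C@H:4]1[CH:3]=[CH:1][CH2:5][O:7][C@H:2]1Cc1ccc(Br)cc1`, and name the bonds: C4-C2 forms and C5-O7 forms. Those are the two new bonds, and nothing is drawn as breaking outright. What the drawing adds are changes of order: C2-O7 drops to a single bond, C4-C3 drops to a single bond, C1-C5 drops to a single bond, and C3-C1 rises to a double bond. Trace the atoms C4, C3, C1, C5, O7 and C2 and you have a ring of six atoms at the transition state, the same ring in every member.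

The diene, `C=C/C=C/C`, stays the same throughout. Only the aldehyde partner varies, and it varies in one place. Look at C2, the carbonyl carbon. Next to it stands a methylene carbon in all seven partners, and that methylene carbon carries the group that changes. In `O=CCc1ccc(Br)cc1` it carries the 4-bromophenyl group, and in `O=CCF` it carries a fluorine atom.

Now sort the partners by the atom bound to that methylene carbon. The 4-bromophenyl and pentafluorophenyl members put a ring carbon there. The methoxycarbonyloxy, ethoxy and isopropoxy members put an oxygen there. The fluoro member puts fluorine there. The methoxymethyl member, `COCCC=O`, puts another methylene carbon there, with the oxygen bonded to that one.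

That gives us our questions. How high is each barrier? Do the partners of one group stand close together? And which other quantity changes from member to member?

One convention covers the energies: unless something else is named, barriers are counted from the separated molecules and given in electronic energy, in the gas phase, at ωB97M-V/def2-TZVP//B3LYP-D3(BJ)/def2-SVP. Take a ring-bearing partner beside the fluoro one: the barrier in electronic energy above the separated molecules at ωB97M-V/def2-TZVP//B3LYP-D3(BJ)/def2-SVP in the gas phase for the 4-bromophenyl member, 24.3 kcal/mol, and that for the fluoro member, 23.3 kcal/mol, are about the same. The methoxycarbonyloxy and ethoxy members make the next pair: the barrier in electronic energy above the separated molecules at ωB97M-V/def2-TZVP//B3LYP-D3(BJ)/def2-SVP in the gas phase for the ethoxy member, 25.4 kcal/mol, is higher than that for the methoxycarbonyloxy member, 23.5 kcal/mol. Turning to the partner whose oxygen sits on the extra carbon, the highest barrier in electronic energy above the separated molecules at ωB97M-V/def2-TZVP//B3LYP-D3(BJ)/def2-SVP in the gas phase in the series is 28.2 kcal/mol, for the methoxymethyl member. The remaining pair sets an oxygen group beside a ring: the barrier in electronic energy above the separated molecules at ωB97M-V/def2-TZVP//B3LYP-D3(BJ)/def2-SVP in the gas phase for the pentafluorophenyl member, 24.0 kcal/mol, is lower than that for the isopropoxy member, 25.3 kcal/mol. Over all seven partners the calculation finds a range of 4.9 kcal/mol between the lowest and the highest value of the barrier in electronic energy above the separated molecules at ωB97M-V/def2-TZVP//B3LYP-D3(BJ)/def2-SVP in the gas phase in the series.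

Let us ask about one other quantity at a time, beginning with the reaction energy. For the two ring-bearing partners the calculation has a reaction energy for the 4-bromophenyl member of -26.9 kcal/mol in electronic energy between the separate, relaxed molecules of the two sides at ωB97M-V/def2-TZVP//B3LYP-D3(BJ)/def2-SVP in the gas phase and a reaction energy for the pentafluorophenyl member of -27.2 kcal/mol in electronic energy between the separate, relaxed molecules of the two sides at ωB97M-V/def2-TZVP//B3LYP-D3(BJ)/def2-SVP in the gas phase. The fluoro partner comes out with a reaction energy for the fluoro member of -28.2 kcal/mol in electronic energy between the separate, relaxed molecules of the two sides at ωB97M-V/def2-TZVP//B3LYP-D3(BJ)/def2-SVP in the gas phase. The oxygen groups on the methylene carbon bring a reaction energy for the methoxycarbonyloxy member of -27.7 kcal/mol in electronic energy between the separate, relaxed molecules of the two sides at ωB97M-V/def2-TZVP//B3LYP-D3(BJ)/def2-SVP in the gas phase, a reaction energy for the ethoxy member of -26.4 kcal/mol in electronic energy between the separate, relaxed molecules of the two sides at ωB97M-V/def2-TZVP//B3LYP-D3(BJ)/def2-SVP in the gas phase and a reaction energy for the isopropoxy member of -26.8 kcal/mol in electronic energy between the separate, relaxed molecules of the two sides at ωB97M-V/def2-TZVP//B3LYP-D3(BJ)/def2-SVP in the gas phase. Then there is a reaction energy for the methoxymethyl member of -26.1 kcal/mol in electronic energy between the separate, relaxed molecules of the two sides at ωB97M-V/def2-TZVP//B3LYP-D3(BJ)/def2-SVP in the gas phase.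

Next we look inside the transition state, and a word on terms comes in here: the charges are IAO charges and the bond orders are of Wiberg's kind, in the IAO basis, at B3LYP-D3(BJ)/def2-SVP. Where on the path does the saddle point stand? The transition state is central in all seven members.

The last quantity is the charge on C2, the carbon that the diene attacks. The computed structures give a charge of 0.14 e on C2 at the transition state of the fluoro member, a charge of 0.14 e on C2 at the transition state of the isopropoxy member and a charge of 0.15 e on C2 at the transition state of the methoxycarbonyloxy member. The two ring-bearing partners have a charge of 0.16 e on C2 at the transition state of the 4-bromophenyl member and a charge of 0.16 e on C2 at the transition state of the pentafluorophenyl member. The ethoxy partner carries a charge of 0.16 e on C2 at the transition state of the ethoxy member. The methoxymethyl partner carries a charge of 0.16 e on C2 at the transition state of the methoxymethyl member.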